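Hydrogen member: `[CH2:10]=[CH2:6].O=[N+]([O-])c1cccc([C:1](=[O:3])[O:9][OH:7])c1>>[CH2:10]1[CH2:6][O:7]1.O=[N+]([O-])c1cccc([C:1]([OH:3])=[O:9])c1`

Methyl member: `C[CH:6]=[CH2:10].O=[N+]([O-])c1cccc([C:1](=[O:3])[O:9][OH:7])c1>>C[C@H:6]1[CH2:10][O:7]1.O=[N+]([O-])c1cccc([C:1]([OH:3])=[O:9])c1`

Taken from left to right as drawn, each of the two reactions is an epoxidation of an alkene by a peracid (the Prilezhaev reaction).

Same in both: the left-hand side holds one peracid, an aromatic ring carrying a nitro group and a peroxy acid group, and the right-hand side holds the carboxylic acid made from it. The partner of the peracid on the left-hand side is an alkene: ethene in the hydrogen member, propene in the methyl member. On the right-hand side that partner has become an epoxide, a three-membered ring with one oxygen in it. The atom labels mean the same thing in both members, so one list of bond changes will do.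

New on the right-hand side: C10-O7 and C6-O7, which close the ring, and H7-O3, which puts H7 on O3 of the acid. Gone from the left-hand side: O7-H7 and O7-O9. C10-C6 drops to a single bond. C1-O3 drops to a single bond, and O9-C1 rises to a double bond. Note for later: O7 is bonded to O9 and H7 on the left-hand side, and to C10 and C6 on the right-hand side.

The one changed group stands on C6: a hydrogen in the hydrogen member, a methyl group in the methyl member. On the left-hand side the methyl group sits directly on C6, an alkene carbon whose bonds change. On the right-hand side it sits on that same atom, now a ring carbon bonded to O7.

Structures are not part of the comparison: reactants and products are those optimised at B3LYP-D3(BJ)/def2-SVP for both levels; a difference of 1.0 kcal/mol or less is too close to call; above that, the lower reaction energy is the more negative or less positive one; the reaction energies compared are electronic ones, for the gas phase; both reaction energies are defined alike: the difference between the separate, relaxed molecules of the two sides, with the left-hand side subtracted.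

For the reaction energy at B3LYP/def2-SVP the calculation returns -48.4 kcal/mol for the hydrogen member and -50.0 kcal/mol for the methyl member: the methyl member is lower in reaction energy by 1.6 kcal/mol.

At B3LYP-D3(BJ)/def2-SVP the hydrogen member shows a reaction energy of -48.0 kcal/mol, the methyl member one of -49.8 kcal/mol: a difference of 1.8 kcal/mol, and the methyl member lies lower.

The methyl member's reaction energy less the hydrogen member's equals the energy of an exchange on paper, in which the methyl member's reaction runs forwards and the hydrogen member's backwards.

Between B3LYP/def2-SVP and B3LYP-D3(BJ)/def2-SVP the shifts in reaction energy are +0.4 kcal/mol for the hydrogen member, +0.2 kcal/mol for the methyl member; the difference between the two changes by 0.2 kcal/mol, from -1.6 kcal/mol to -1.8 kcal/mol.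

For 756 counted pairs from 492 reactions of the class, by size, reaction energies shift by 0.1 kcal/mol in the median and differences change by 0.1 kcal/mol; eight in ten differences change by no more than 0.2 kcal/mol; a lower member is named at B3LYP/def2-SVP in 426 pairs; at B3LYP-D3(BJ)/def2-SVP that member stays lower in 410, gives way in none, and the call is too close in 16; this pair was itself counted for the class.

If a pair is a new one of this class, estimate the difference at B3LYP-D3(BJ)/def2-SVP by the one at B3LYP/def2-SVP; eight times out of ten the two lie within 0.2 kcal/mol; the ranking is kept in 410 of 426 ranked pairs; for a single reaction energy the median shift, 0.1 kcal/mol, is not above the 0.1 kcal/mol by which a difference changes; the counts compare one setting with the other and give no verdict on either level.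

In this pair the difference changes by 0.2 kcal/mol, within the rule's 0.2 kcal/mol; the methyl member stays the lower member, at B3LYP/def2-SVP and at B3LYP-D3(BJ)/def2-SVP.

How often such an estimate holds was counted on some computed cases of the class; for further cases it may hold less often.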